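The question is how high the barrier stands on each of four rival paths from one chlorinated ring diene and one aryl aldehyde, and how their transition states compare. In the diene `Cl[C:9]1=[CH:2]C[CH:8]=[CH:4]1` the chlorine sits on C9, which is bonded to C2 and C4. C2 is therefore the diene end next to the chlorine-bearing carbon, while the other end, C8, is bonded to C4. C2 and C8 are each bonded to the methylene carbon of the ring. In the aldehyde `COc1ccccc1[CH:1]=[O:6]` C1 is double-bonded to O6 and carries a benzene ring, and a methoxy group stands on the ring carbon next to the one that bears C1.

Two bonds must form, and each diene end can take either C1 or O6. One pairing, named meta, is drawn as `Cl[C:9]1=[CH:2]C[CH:8]=[CH:4]1.COc1ccccc1[CH:1]=[O:6]>>COc1ccccc1[C@H:1]1[C@@H:2]2C[C@@H:8]([CH:4]=[C:9]2Cl)[O:6]1`: here C2-C1 and C8-O6 form. The other, named para, is drawn as `Cl[C:9]1=[CH:2]C[CH:8]=[CH:4]1.COc1ccccc1[CH:1]=[O:6]>>COc1ccccc1[C@@H:1]1[C@H:8]2C[C@H:2]([C:9](Cl)=[CH:4]2)[O:6]1`: here C8-C1 and C2-O6 form. Each pairing comes as an endo path and an exo path, and the exo paths make the same bonds as their endo namesakes. On the meta paths C9-C4 rises to a double bond, C2-C9 and C4-C8 drop to single bonds, and C1-O6 drops to a single bond. The para paths change the same bonds in the same way.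

The forecaster reasoned that the lone pairs of the chlorine would push electron density toward C2. It thought that C1 would be the electrophilic end of the carbonyl group. The forecaster expected that joining C2 to C1 and O6 to C8 would be the matched pairing, and that the para pairing would be a mismatch that raises the barrier. The forecaster argued that contact between the aryl group and the diene should give the endo arrangement the lower barrier for each pairing. It judged that the mismatch would be the larger effect. The forecaster expected that the barriers would rise in the sequence endo meta, exo meta, endo para, exo para.

Here the level is ωB97M-V/def2-TZVP//B3LYP-D3(BJ)/def2-SVP in the gas phase, energies are told in electronic energy and a barrier is measured from the separated molecules, save where something else is named. The blind forecast that the barriers would rise in the order the endo meta path, the exo meta path, the endo para path and the exo para path holds: in rising order of the barrier in electronic energy above the separated molecules at ωB97M-V/def2-TZVP//B3LYP-D3(BJ)/def2-SVP in the gas phase: the endo meta path, 17.2 kcal/mol; the exo meta path, 18.8 kcal/mol; the endo para path, 20.2 kcal/mol; the exo para path, 21.6 kcal/mol.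

The endo meta path is favoured over the exo meta path, of the paths computed, and the barrier in electronic energy above the separated molecules at ωB97M-V/def2-TZVP//B3LYP-D3(BJ)/def2-SVP in the gas phase of the exo meta path lies 1.6 kcal/mol above that of the endo meta path. Across the two pairings in their endo form, the barrier in electronic energy above the separated molecules at ωB97M-V/def2-TZVP//B3LYP-D3(BJ)/def2-SVP in the gas phase of the endo meta path lies 3.0 kcal/mol below that of the endo para path.

What do the transition states look like? In each of them the reacting atoms form a ring of six atoms. For what comes next, by bond order is meant the Wiberg bond order in the IAO basis, by charge the IAO charge, at B3LYP-D3(BJ)/def2-SVP. The endo meta path shows C2-C1 at 1.99 Å and C8-O6 at 1.99 Å at the transition state of the endo meta path. The exo meta path shows C2-C1 at 1.97 Å and C8-O6 at 2.04 Å at the transition state of the exo meta path. The endo para path shows C8-C1 at 2.04 Å and C2-O6 at 1.93 Å at the transition state of the endo para path. The exo para path shows C8-C1 at 2.03 Å and C2-O6 at 1.97 Å at the transition state of the exo para path. The transition state is central in all four paths. C8-C1 and C2-O6 are about equally far along at the transition state of the endo para path.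

The carbonyl oxygen can be compared across the paths. The meta paths carry a charge of -0.47 e on O6 at the transition state of the endo meta path and a charge of -0.48 e on O6 at the transition state of the exo meta path. The para paths carry a charge of -0.45 e on O6 at the transition state of the endo para path and a charge of -0.46 e on O6 at the transition state of the exo para path.

Each path ends at its own bicyclic product. The endo meta product `COc1ccccc1[C@@H]1O[C@@H]2C=C(Cl)[C@H]1C2` comes with a reaction energy of -12.0 kcal/mol in electronic energy between the separate, relaxed molecules of the two sides at ωB97M-V/def2-TZVP//B3LYP-D3(BJ)/def2-SVP in the gas phase on the endo meta path. The exo meta product `COc1ccccc1[C@@H]1O[C@H]2C=C(Cl)[C@@H]1C2` comes with a reaction energy of -11.5 kcal/mol in electronic energy between the separate, relaxed molecules of the two sides at ωB97M-V/def2-TZVP//B3LYP-D3(BJ)/def2-SVP in the gas phase on the exo meta path. The endo para product `COc1ccccc1[C@H]1O[C@@H]2C[C@H]1C=C2Cl` comes with a reaction energy of -11.3 kcal/mol in electronic energy between the separate, relaxed molecules of the two sides at ωB97M-V/def2-TZVP//B3LYP-D3(BJ)/def2-SVP in the gas phase on the endo para path. The exo para product `COc1ccccc1[C@@H]1O[C@@H]2C[C@H]1C=C2Cl` comes with a reaction energy of -10.7 kcal/mol in electronic energy between the separate, relaxed molecules of the two sides at ωB97M-V/def2-TZVP//B3LYP-D3(BJ)/def2-SVP in the gas phase on the exo para path.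

For comparison, the calculation also has a barrier of 13.9 kcal/mol in electronic energy above the separated molecules at B3LYP-D3(BJ)/def2-SVP in the gas phase on the endo meta path and a barrier of 15.9 kcal/mol in electronic energy above the separated molecules at B3LYP-D3(BJ)/def2-SVP in the gas phase on the exo meta path. Beside these stand a barrier of 17.0 kcal/mol in electronic energy above the separated molecules at B3LYP-D3(BJ)/def2-SVP in the gas phase on the endo para path and a barrier of 18.9 kcal/mol in electronic energy above the separated molecules at B3LYP-D3(BJ)/def2-SVP in the gas phase on the exo para path.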